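Which bonds have to be made and broken in `O=[C:2]=[C:4](Oc1ccccc1)/[CH:8]=[CH:5]\[CH:3]=[CH2:6]>>O=[C:2]1[CH2:6][CH:3]=[CH:5][CH:8]=[C:4]1Oc1ccccc1`? The step drawn here, read from left to right, is a six-electron ring closure of a dienylketene to a cyclohexa-2,4-dienone. The one bond to make is C2-C6, and no bond breaks outright. In the reactant `[CH2:6]=[CH:3]/[CH:5]=[CH:8]\[C:4](=[C:2]=O)Oc1ccccc1`, C2 is the ketene carbon, double-bonded to the oxygen and to C4. C4 carries a phenoxy group and the four-carbon dienyl chain, which starts at C8. That chain runs C8, C5, C3, C6, with double bonds at C8-C5 and C3-C6 and a single bond at C5-C3, and it ends in the methylene carbon C6. C4 and C3 stand cis across C8-C5, as drawn. When C2-C6 closes, C2-C4 drops to a single bond, C8-C5 drops to a single bond and C3-C6 drops to a single bond. C4-C8 rises to a double bond and C5-C3 rises to a double bond. The product `O=[C:2]1[CH2:6][CH:3]=[CH:5][CH:8]=[C:4]1Oc1ccccc1` has a new six-membered carbon ring: C2 is now a ring carbonyl carbon, C6 bears two hydrogens, and C4 holds the phenoxy group on a ring double bond. Counted from the reactant at its lowest located minimum: electronic energies, gas phase, geometries from B3LYP-D3(BJ)/def2-SVP throughout. This step's barrier is 7.9 kcal/mol at B3LYP/def2-SVP and 5.9 kcal/mol at B3LYP-D3(BJ)/def2-SVP: it moves by -2.0 kcal/mol. Eight of ten of the 115 steps of its class computed alike show a move between -3.6 kcal/mol and -1.0 kcal/mol, with a median of -2.0 kcal/mol: this step lies inside that span. The barrier at B3LYP-D3(BJ)/def2-SVP of a next step computed alike is estimated by its barrier at B3LYP/def2-SVP with the class's median added, give or take 1.6 kcal/mol: the sum lay that near in eight of ten or more of the steps counted. Left as it stands, this step's 7.9 kcal/mol at B3LYP/def2-SVP lies 2.0 kcal/mol from its barrier at B3LYP-D3(BJ)/def2-SVP; once the median is added the distance is 0.0 kcal/mol (the sum: 5.9 kcal/mol): within the allowance. This step is itself among the 115 steps counted.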